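Start with what you can read off the drawing, `CC(C)C1(C)C[C:7](=[O+:5][O-:1])C1>>CC(C)C1(C)C[C:7]2(C1)[O:5][O:1]2`: C7 bears O5 through a double bond, and two ring methylene groups flank it. As drawn, from left to right, this step is a closure of a carbonyl oxide to a dioxirane. What is the reactant, then? Its carbocycle is a cyclobutane, a ring of four carbons. One ring atom is the carbonyl oxide carbon C7; the ring atom across from it is a quaternary carbon with a methyl group and an isopropyl group. And the oxygens? O5 is the middle atom of the chain, joined to C7 and to O1, and it carries the formal positive charge. O1 stands at the end of the chain and carries the formal negative charge. Which bonds change? C7-O1 forms. C7-O5 drops to a single bond. What is new in the product? A three-membered ring of one carbon and two oxygens, sharing that carbon with the cyclobutane. C7 now bears both oxygens and its two methylene groups, and neither oxygen carries a formal charge. Harmonic frequencies, geometries and energies all come from B3LYP-D3(BJ)/def2-SVP, gas phase; both barriers are heights above the reactant at its lowest located minimum; throughout this class one molecule passes through the saddle point. Zero-point energy is what a molecule's vibrations keep at absolute zero; a barrier takes in its change from starting point to saddle point. With zero-point energy the barrier of this step reads 19.3 kcal/mol, in electronic energy 20.2 kcal/mol: they differ by the correction, -0.9 kcal/mol. In the 32 steps counted for this class the median correction is -0.9 kcal/mol, four in five from -1.4 kcal/mol to -0.7 kcal/mol; this step's correction lies inside that range. Taking 0.9 kcal/mol off the electronic barrier of each of these steps gave the one with zero-point energy to within 0.5 kcal/mol in at least four cases in five: the margin to keep. Here: 19.3 kcal/mol with the median correction, 19.3 kcal/mol by the calculation: 0.0 kcal/mol apart, inside the margin.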